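On seeing the structures, the forecaster reasoned that a thermal cycloaddition of a ketene with a carbonyl partner would give a four-membered lactone. Partner A is `O=[C:7]=[CH:3]Br`, which bears C3 and C7, and partner B is `[O:9]=[CH:4]c1ccc(F)cc1`, which bears C4 and O9. In partner A, C7 bears an oxygen and is double-bonded to C3, which bears the bromine. In partner B, C4 bears the fluorophenyl group and is double-bonded to O9. The drawn product holds a four-membered ring. C3-C4 and C7-O9 are its new bonds.

The forecaster reasoned that C7 would be strongly electrophilic because its two cumulated double bonds would leave it between an oxygen and a carbon. It expected attack by O9 on C7 to be the dominant interaction. The forecaster pictured C3 approaching C4 roughly perpendicular to the aldehyde plane. It reasoned that C7 and O9 would lie nearly in the plane of the ketene. The forecaster concluded that the two new bonds would develop very unevenly.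

The substituents were expected to push in definite directions. The forecaster argued that the bromine would make C7 more electrophilic. It also expected the bromine to stabilise negative charge developing on partner A. The forecaster judged that the fluorophenyl group would slightly lower the donor ability of O9. It expected the same group to stabilise positive character accumulating on C4. Even so, the forecaster thought that the uncatalysed addition would be difficult because the aldehyde oxygen would be a weak nucleophile. It assumed that bringing the two partners into a tight geometry would carry an entropic cost. From this balance the forecaster guessed a value for the free-energy barrier above the complex.

The forecaster also guessed a value for each forming bond at the saddle point. The carbon-oxygen distance should be fairly short, and the carbon-carbon distance should still be distant from its final value. The forecaster reasoned that one bond would be nearly made while the other would only be starting. It concluded that the transition state would be central overall.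

For the energies, unless something else is named, an energy here is a free energy (low modes after Grimme, 1 M) at ωB97M-V/def2-TZVP on geometries from B3LYP-D3(BJ)/def2-SVP in the gas phase, and a barrier is counted from the complex of the two partners. The energy account opens with the cost of deforming the two molecules: the electronic distortion energy of partner B at B3LYP-D3(BJ)/def2-SVP in the gas phase, 6.4 kcal/mol, is smaller than that of partner A, 22.3 kcal/mol. Against that cost stands an electronic interaction energy of -14.7 kcal/mol between the two distorted partners at the transition state at B3LYP-D3(BJ)/def2-SVP in the gas phase. Next comes a barrier of 13.9 kcal/mol in electronic energy above the separated molecules at B3LYP-D3(BJ)/def2-SVP in the gas phase. The calculation then gives a barrier of 27.6 kcal/mol in free energy (low modes after Grimme, 1 M) above the complex of the two partners at ωB97M-V/def2-TZVP//B3LYP-D3(BJ)/def2-SVP in the gas phase. The blind forecast of 29.0 kcal/mol for the barrier in free energy (low modes after Grimme, 1 M) above the complex of the two partners at ωB97M-V/def2-TZVP//B3LYP-D3(BJ)/def2-SVP in the gas phase came out 1.4 kcal/mol too high, which counts as a hit. The path ends with a reaction energy of -21.5 kcal/mol in free energy (low modes after Grimme, 1 M) between the minima at the two ends of the path at ωB97M-V/def2-TZVP//B3LYP-D3(BJ)/def2-SVP in the gas phase.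

The geometry of the saddle point comes next. The optimised structure has C7-O9 at 1.67 Å at the transition state. The forecast of 1.80 Å for C7-O9 came out 0.13 Å too long, which counts as a hit. The other new bond appears as C3-C4 at 2.48 Å. On this distance, the forecast of 2.40 Å for C3-C4 came out 0.08 Å too short, which counts as a hit. The ring of the product carries C7-O9 at 1.37 Å at the product end of the path and C3-C4 at 1.56 Å.

How far have the bonds come at the saddle point? By bond order is meant the Wiberg bond order in the IAO basis, by charge the IAO charge, at B3LYP-D3(BJ)/def2-SVP. The two new bonds show a C3-C4 bond order of 0.21 at the transition state and a C7-O9 bond order of 0.53. The bonds drawn double in the partners show a C3-C7 bond order of 1.37 and a C4-O9 bond order of 1.32. Partner B has given up 0.09 e of charge at the transition state, and partner A has taken up 0.09 e of charge at the transition state. Along the path the bonds change in one stage. C3-C4 has made 22% of its change in bond order at the transition state, and C7-O9 has made 51% of its change in bond order. The two forming bonds have made 36% of their change in bond order on average. Concerning the place of the saddle point along the path, the blind forecast that the transition state would be central does not hold: the saddle point is early.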